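Three bonds are remade in `C[NH:3][N+:2]([O-:5])([C:1](N)=O)[CH3:8]>>C[NH:3][N:2]=[O:5].N[C:1](=O)[CH3:8]`. As drawn, the reactant is an amine oxide whose central nitrogen bears four groups: a methyl group, a carbamoyl group, a methylamino group and the oxide oxygen. The products are an N-nitroso derivative of methylamine and acetamide. C8-C1 forms, while N2-C8 breaks and N2-C1 breaks; the methyl carbon thus passes from nitrogen to the neighbouring carbonyl carbon. In the calculation, where the path ends, the product molecules lie side by side in one complex.

The IAO charges on the labelled atoms, at B3LYP-D3(BJ)/def2-SVP, in e, each at the reactant end of the path, at the transition state and at the product end: O5 -0.64, -0.44, -0.39; N2 0.30, 0.34, 0.10; C8 -0.30, -0.46, -0.45; C1 0.49, 0.46, 0.45; N3 -0.33, -0.23, -0.18. C8 is the carbon of the methyl group attached to the central nitrogen, and the largest shift toward negative charge among the labelled atoms on the way to the transition state is C8's: 0.16 e. O5 is the oxide oxygen, drawn with a formal negative charge beside the formally positive N2, and on the way to the transition state O5 has become more positive by 0.20 e: the largest such shift among the labelled atoms.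

The Wiberg bond orders (IAO basis, at B3LYP-D3(BJ)/def2-SVP) of the bonds that change, again at the reactant end of the path, the transition state and the product end: C8-C1 0.00, 0.31, 0.99; N2-C8 0.93, 0.29, 0.01; N2-C1 0.74, 0.83, 0.00; N2-O5 1.13, 1.39, 1.63; N3-N2 0.89, 1.12, 1.35. N2-C8 ties the methyl group to the central nitrogen and N2-C1 ties the carbamoyl carbon to the same nitrogen; at the transition state N2-C8, which breaks, has gone through 70% of its change in bond order, the most among the bonds that form or break, and N2-C1, which breaks, through -12%, the least. C8-C1 makes up 76% of the stretching of the three forming and breaking bonds in the transition state's imaginary mode (473i cm-1): the largest share. Reactant end of the path, transition state, product end: in that order, the sum of the Wiberg orders of the changing bonds that end at one atom: C8 (C8-C1 and N2-C8): 0.93, 0.60, 1.00, the transition state's the lowest of the three. For the passage of the methyl group from N2 to C1 and the release of the nitroso fragment, the computed path shows a barrier in electronic energy above the minimum at the reactant end of the path at ωB97M-V/def2-TZVP//B3LYP-D3(BJ)/def2-SVP in the gas phase that comes to 46.2 kcal/mol.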